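Notes to self on this step, structures drawn out: `C(c1c2[n:8]cncc2c([nH]c1)=O)#Cc1ccccc1.[CH2:3](C=C)[Br:4]>>C(c1ccccc1)#Cc1c2c(cnc[n+:8]2[CH2:3]C=C)c([nH]c1)=O.[Br-:4]`

N8 is a ring nitrogen with no hydrogen on it. Its two ring neighbours are a ring-fusion carbon and a carbon bearing one hydrogen, and that second neighbour also joins the other nitrogen of the same ring. Next to the ring-fusion carbon sits the carbon that carries the phenylethynyl group. The carbonyl group and the nitrogen bearing hydrogen lie in the other ring, away from N8. On the other partner, C3 is a methylene carbon holding Br4 and the vinyl group.

As drawn, the step is a halide displacement at carbon by the ring nitrogen of a pyridine-type ring.

N8-C3 forms and C3-Br4 breaks, in the same step. In the product N8 carries a formal positive charge, and bromide is an anion. So what needs working out is the shape of the transition state, the charge flow between the partners and the height of the barrier.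

The allyl bromide has C3-Br4 of length 1.97 Å at the path's start. How long are the two reacting bonds at the transition state? The optimised structure shows lengths of 1.89 Å for N8-C3 and 2.67 Å for C3-Br4 in the transition structure. For the new bond in the product, the calculation places N8-C3 at 1.49 Å in the path's last minimum.

Now the bonding: GFN2-xTB provided both the charges and the Wiberg bond orders. How far has each bond changed at the saddle point? The structure carries an N8-C3 bond order of 0.47 at the transition state and a C3-Br4 bond order of 0.32. What angle do the three reacting atoms make? The geometry has N8-C3-Br4 at 166° at the saddle.

Which partner gives electrons? Here the substrate has given up charge at the transition state, and the allyl bromide has taken up charge at the saddle point.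

Now the height of the step.

Behind both energies and geometries stands the neural network potential OrbMol v2.

Before the energy: the zero is the separate molecules, in gas-phase free energy (Grimme's treatment of low modes, 298 K, 1 atm), if nothing else is said.

How high is it? The step comes out with a 43.9 kcal/mol barrier. The barrier comes from a single starting conformer. The potential imitates ωB97M-V in def2-TZVPD.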